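The diene `[CH2:9]=[CH:5]/[CH:2]=[CH:8]/[N+](=O)[O-]` carries a nitro group on its terminus C8, and its other terminus, C9, is a methylene end. The dienophile `O=C/[CH:7]=[CH:4]/C(F)(F)F` carries an aldehyde group on C7 and a trifluoromethyl group on C4. Two pairings of these termini are possible. The ortho paths form C9-C4 and C8-C7, as in the endo ortho path, `O=[N+]([O-])/[CH:8]=[CH:2]/[CH:5]=[CH2:9].O=C/[CH:7]=[CH:4]/C(F)(F)F>>O=C[C@H:7]1[C@@H:8]([N+](=O)[O-])[CH:2]=[CH:5][CH2:9][C@@H:4]1C(F)(F)F`. The meta paths form C9-C7 and C8-C4, as in the exo meta path, `O=[N+]([O-])/[CH:8]=[CH:2]/[CH:5]=[CH2:9].O=C/[CH:7]=[CH:4]/C(F)(F)F>>O=C[C@@H:7]1[CH2:9][CH:5]=[CH:2][C@@H:8]([N+](=O)[O-])[C@H:4]1C(F)(F)F`. In the ortho products the nitro-bearing C8 is bonded to the aldehyde-bearing C7, and in the meta products it is bonded to the trifluoromethyl-bearing C4. On all four paths C2-C8, C9-C5 and C4-C7 drop to single bonds, and C5-C2 rises to a double bond. Each pairing has an endo and an exo path, and at every transition state the reacting atoms form a ring of six atoms, with the aldehyde carbonyl group s-cis to the reacting C4-C7 double bond.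

The forecaster reasoned that C9 would carry the larger frontier coefficient on the diene and that C4 would carry the larger one on the dienophile. It reasoned that matching C9 with C4 would give the ortho pairing. The meta pairing would bring the nitro and trifluoromethyl groups onto adjacent forming centres, and that should add repulsion to a poorer orbital match. The forecaster expected that both ortho paths would lie below both meta paths. The forecaster thought that the endo path would lie below the exo path within each pair, and it reasoned that on the exo path an endo trifluoromethyl group would cost more in repulsion than an exo aldehyde group would gain. The forecaster expected that the barriers would rise from endo ortho through exo ortho and endo meta to exo meta.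

In the calculation, barriers are counted from the separated molecules; unless something else is named they are given in electronic energy, in the gas phase, at ωB97M-V/def2-TZVP//B3LYP-D3(BJ)/def2-SVP. As to the sequence of the four barriers, the blind forecast that the barriers would rise in the order the endo ortho path, the exo ortho path, the endo meta path and the exo meta path holds as far as the calculation tells them apart: in rising order of the barrier in electronic energy above the separated molecules at ωB97M-V/def2-TZVP//B3LYP-D3(BJ)/def2-SVP in the gas phase: the endo ortho path, 14.4 kcal/mol, and the exo ortho path, 15.3 kcal/mol, about the same; the endo meta path, 17.3 kcal/mol, and the exo meta path, 17.6 kcal/mol, about the same. Within the ortho pair, the barrier in electronic energy above the separated molecules at ωB97M-V/def2-TZVP//B3LYP-D3(BJ)/def2-SVP in the gas phase of the exo ortho path and that of the endo ortho path lie 0.9 kcal/mol apart, which counts as about the same. The endo ortho path and the exo ortho path lie too close to name a winner. Keeping the endo arrangement and changing the pairing, the barrier in electronic energy above the separated molecules at ωB97M-V/def2-TZVP//B3LYP-D3(BJ)/def2-SVP in the gas phase of the endo meta path lies 2.9 kcal/mol above that of the endo ortho path.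

What do the four transition states look like? For these structures, the bond orders are of Wiberg's kind, in the IAO basis and the charges are IAO charges, at B3LYP-D3(BJ)/def2-SVP. The transition state is early in all four paths. How far have the new bonds come at each saddle point? On the ortho side, on average the two forming bonds stand at 33% of their change in bond order at the transition state of the endo ortho path, and on average the two forming bonds stand at 34% of their change in bond order at the transition state of the exo ortho path. On the meta side, on average the two forming bonds stand at 34% of their change in bond order at the transition state of the endo meta path, and on average the two forming bonds stand at 36% of their change in bond order at the transition state of the exo meta path. How evenly do the two bonds share that progress? In rising order of the synchronicity at the transition state: the endo ortho path, 0.71, and the exo ortho path, 0.75, about the same; the endo meta path, 0.85, and the exo meta path, 0.86, about the same. Both ortho paths form C9-C4 and C8-C7 in the same step. At the transition state of the endo ortho path, C8-C7 is less advanced than C9-C4. C9-C4 is further along than C8-C7 at the transition state of the exo ortho path. C7, the carbon that bears the aldehyde group, shows a charge of -0.16 e on C7 at the transition state of the endo ortho path, and on the other side of the series it shows a charge of -0.19 e on C7 at the transition state of the exo meta path.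

For the four products, in rising order of the reaction energy in electronic energy between the separate, relaxed molecules of the two sides at ωB97M-V/def2-TZVP//B3LYP-D3(BJ)/def2-SVP in the gas phase: the exo ortho path, -48.4 kcal/mol; the endo ortho path, -47.2 kcal/mol, and the endo meta path, -47.1 kcal/mol, about the same; the exo meta path, -44.4 kcal/mol. Does the reaction energy go along with the barrier here?

Among the four paths, in every pair that differs in both, the lower barrier in electronic energy above the separated molecules at ωB97M-V/def2-TZVP//B3LYP-D3(BJ)/def2-SVP in the gas phase goes with the lower reaction energy between the separate, relaxed molecules of the two sides; in one further pair the barrier differs though the reaction energy does not.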